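`N[CH:1]1[NH:3][CH2:8]CN[CH:4]1O`

Five atoms, C4, C1, N3, C8 and H8, make up the ring in which the bonds change at the saddle point of `N[CH:1]1[NH:3][CH2:8]CN[CH:4]1O>>N[CH-:1]/[NH+:3]=[CH:8]\CN[CH2:4]O`. The steps classed with this one are steps that start from one molecule, taken from two public data sets and computed anew; they share one pattern of bonds with it: a carbon-hydrogen bond forms, a carbon-carbon bond breaks, a carbon-hydrogen bond breaks and a carbon-nitrogen single bond becomes a double bond. In the steps of one class the same bonds change and the same ones share an atom; the members have at most 10 non-hydrogen atoms. The reactant `N[CH:1]1[NH:3][CH2:8]CN[CH:4]1O` is a saturated six-membered ring holding two nitrogen atoms, each bearing one hydrogen, with two carbons between them on either side. On one side of N3 stand C1 and then C4, which is joined to the second ring nitrogen. On the other side stands C8, a methylene carbon carrying H8 and one further hydrogen, linked through a second methylene carbon to that same nitrogen. C1 bears an amino group and one hydrogen; C4 bears a hydroxyl group and one hydrogen. C4-C1 breaks, and this opens the ring. C8-H8 breaks and C4-H8 forms in the same step, which carries H8 from C8 to C4. C8-N3 rises to a double bond. The product `N[CH-:1]/[NH+:3]=[CH:8]\CN[CH2:4]O` is an open chain. In it C8 bears one hydrogen, N3 has a positive formal charge, and C1 has a negative formal charge beside its amino group and hydrogen. C4 is now a methylene carbon between the hydroxyl group and the nitrogen. The molecule is neutral overall. One level throughout, B3LYP-D3(BJ)/def2-SVP, geometries and harmonic frequencies included; 298.15 K, an ideal gas at 1 atm; in this class one molecule passes through the saddle point; each barrier is taken from the minimum at the reactant end of the path. From electronic to Gibbs free energy a barrier adds three changes: zero-point energy, thermal enthalpy, and entropy times minus the temperature. This step's barrier: 79.0 kcal/mol in electronic energy, 72.3 kcal/mol in free energy; the correction is -6.7 kcal/mol. -1.4 kcal/mol is the entropy term by itself: translation and nearly all rotation of the single molecule carry through to the saddle point unchanged. 69 of this class's steps give a median correction of -6.3 kcal/mol; their middle four fifths span -7.3 kcal/mol to -4.1 kcal/mol; the step told here lies inside that range. With 6.3 kcal/mol taken off, the electronic barrier met the barrier in free energy within 2.2 kcal/mol in at least four of five counted steps; the same serves for a further step of the class. Here: 72.7 kcal/mol with the median correction, 72.3 kcal/mol by the calculation: 0.4 kcal/mol apart, inside the margin.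

How often such an estimate holds was counted on some computed cases of the class; for further cases it may hold less often.

This step's electronic barrier is better taken from ωB97M-V/def2-TZVP, which on the same geometries gives 90.3 kcal/mol.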